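`[CH:8]#[N+:5][S-:9].C[C:3]1=[CH:1]CCC1=O`

I start from the bonds. C8-C3 forms and S9-C1 forms. C3-C1 drops to a single bond. C8-N5, drawn triple, ends up drawn double. I write the step out for the methyl member: `[CH:8]#[N+:5][S-:9].C[C:3]1=[CH:1]CCC1=O>>C[C@@:3]12C(=O)CC[C@@H:1]1[S:9][N:5]=[CH:8]2`. One partner is `[CH:8]#[N+:5][S-:9]`, a chain of three atoms, C8, N5 and S9. The other is `C[C:3]1=[CH:1]CCC1=O`, a ring of five carbons with a ketone carbonyl. C3 sits next to the carbonyl carbon and carries the methyl group. C1 is its neighbour across the ring double bond.

Now I change one thing. The methyl group on C3 becomes a methoxy group, which gives `COC1=CCCC1=O`, and the step becomes `[CH:8]#[N+:5][S-:9].CO[C:3]1=[CH:1]CCC1=O>>CO[C@:3]12C(=O)CC[C@H:1]1[S:9][N:5]=[CH:8]2`. C3 takes up a new bond in C8-C3, and the varied group stands directly on that atom. Two questions are open for me. What does the swap do to the barrier? What changes at the transition state?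

I need an energy now, and I fix its terms. What follows is electronic energy at ωB97M-V/def2-TZVP on geometries from B3LYP-D3(BJ)/def2-SVP in the gas phase wherever nothing else is named, with each barrier counted from the separated molecules. I go to the barrier. Going from the methoxy member to the methyl member lowers the barrier in electronic energy above the separated molecules at ωB97M-V/def2-TZVP//B3LYP-D3(BJ)/def2-SVP in the gas phase by 4.3 kcal/mol, from 11.8 kcal/mol to 7.5 kcal/mol.

I also need terms for looking inside each transition state. By bond order is meant the Wiberg bond order in the IAO basis, by charge the IAO charge, at B3LYP-D3(BJ)/def2-SVP. The group stands on C3, and I take C8-C3 for my opening question, then S9-C1. How does C8-C3 stand against S9-C1 in the methyl member? S9-C1 and C8-C3 are about equally far along at the transition state of the methyl member. Now I set the two forming bonds of one member beside those of the other. The mean share of their change in bond order that the two forming bonds have made at the transition state of the methoxy member, 31%, and that at the transition state of the methyl member, 30%, are about the same. Where on the path are these saddle points? The transition state is early in both members. How evenly do the two bonds change? The synchronicity at the transition state of the methyl member, 0.94, is larger than that at the transition state of the methoxy member, 0.87. Where does the step end? The reaction energy in electronic energy between the separate, relaxed molecules of the two sides at ωB97M-V/def2-TZVP//B3LYP-D3(BJ)/def2-SVP in the gas phase for the methyl member, -47.4 kcal/mol, is lower than that for the methoxy member, -43.7 kcal/mol.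

I move to the charges, beginning at C3, the atom with the group. The charge on C3 at the transition state of the methyl member, -0.06 e, is more negative than that at the transition state of the methoxy member, 0.13 e. C1 is the other end of the old double bond. The charge on C1 at the transition state of the methyl member, -0.11 e, is more positive than that at the transition state of the methoxy member, -0.14 e. On the other molecule I read C8, then S9. The charge on C8 at the transition state of the methoxy member, -0.07 e, is more negative than that at the transition state of the methyl member, -0.03 e, and the charge on S9 at the transition state of the methoxy member, 0.08 e, is more positive than that at the transition state of the methyl member, 0.03 e. Does the charge on S9 at the transition state go along with the barrier here? In this pair the lower barrier in electronic energy above the separated molecules at ωB97M-V/def2-TZVP//B3LYP-D3(BJ)/def2-SVP in the gas phase goes with the less positive charge on S9 at the transition state.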